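`COC(=O)CN1[CH2:1][CH:4]=[CH:8][CH2:5]1`

Start with what sits where. The ring nitrogen carries a methylene group, and that methylene carries the methyl ester group. The ring has five atoms, the nitrogen and four carbons. C1 and C5 are the two ring carbons bonded to the nitrogen; H1 is on C1 and H5 is on C5. C4 is bonded to C1, C8 is bonded to C5, and C4 and C8 share the drawn double bond. The ester group stands one methylene away from the nitrogen, and no bond in that arm changes in the drawing.

The step as drawn: `COC(=O)CN1[CH2:1][CH:4]=[CH:8][CH2:5]1>>COC(=O)Cn1[cH:1][cH:4][cH:8][cH:5]1.[H][H]`.

As drawn, from left to right, this step is a loss of dihydrogen from a five-membered ring (a 1,4-elimination across the ring).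

Reading across the arrow: H1-C1 and C5-H5 break and H1-H5 forms. C1-C4 and C8-C5 gain double-bond character, and C4-C8 drops to a single bond.

The saddle point and the minima on both sides were optimised at B3LYP-D3(BJ)/def2-SVP. The other two levels, M06-2X/def2-TZVP and ωB97X-D/def2-TZVP, are single points on those structures. What does going to each of them do to the barrier? How high is that barrier at each level? And what energy lies between the two sides of the arrow?

For these notes, the level is B3LYP-D3(BJ)/def2-SVP in the gas phase and the energies are given in electronic energy, unless something else is named; a barrier is counted from the reactant at its lowest located minimum.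

Shifts go down on the page first, one level at a time. Set against B3LYP-D3(BJ)/def2-SVP, M06-2X/def2-TZVP//B3LYP-D3(BJ)/def2-SVP raises the barrier, counted from the reactant at its lowest located minimum, by 2.5 kcal/mol, both in electronic energy in the gas phase. Set against B3LYP-D3(BJ)/def2-SVP, ωB97X-D/def2-TZVP//B3LYP-D3(BJ)/def2-SVP raises the barrier, counted from the reactant at its lowest located minimum, by 3.4 kcal/mol, both in electronic energy in the gas phase.

Now the barriers themselves, in the same order. The step starts from a 47.9 kcal/mol barrier in electronic energy above the reactant at its lowest located minimum at B3LYP-D3(BJ)/def2-SVP in the gas phase. The next entry in my notes is a 50.4 kcal/mol barrier in electronic energy above the reactant at its lowest located minimum at M06-2X/def2-TZVP//B3LYP-D3(BJ)/def2-SVP in the gas phase. The third entry is a 51.3 kcal/mol barrier in electronic energy above the reactant at its lowest located minimum at ωB97X-D/def2-TZVP//B3LYP-D3(BJ)/def2-SVP in the gas phase.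

Then the two sides of the arrow, with the ester-bearing ring on the left and the new ring plus dihydrogen on the right. The calculation has a reaction energy of 5.2 kcal/mol in electronic energy between the separate, relaxed molecules of the two sides at B3LYP-D3(BJ)/def2-SVP in the gas phase. Next stands a reaction energy of 3.9 kcal/mol in electronic energy between the separate, relaxed molecules of the two sides at M06-2X/def2-TZVP//B3LYP-D3(BJ)/def2-SVP in the gas phase. The third entry here is a reaction energy of 6.2 kcal/mol in electronic energy between the separate, relaxed molecules of the two sides at ωB97X-D/def2-TZVP//B3LYP-D3(BJ)/def2-SVP in the gas phase.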